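`C[C:2](=O)[OH:1].C/[CH:4]=[CH:7]/N`

Which bonds have to be made and broken among C2, O1, C4 and C7? You can read them off the reaction: `C[C:2](=O)[OH:1].C/[CH:4]=[CH:7]/N>>C[C:2](=O)[C@@H:7](N)[C@H:4](C)[OH:1]`. A class here gathers steps in which the same bonds change; in this step a carbon-carbon bond forms, a carbon-oxygen bond forms, a carbon-oxygen bond breaks and a carbon-carbon double bond becomes a single bond; its fellow members are steps that start from two molecules, from a public data set, recomputed here. The class takes in which changing bonds share an atom and leaves out all else in a structure; in size the members go up to 10 non-hydrogen atoms.

What are the two molecules? On the left you have acetic acid and an enamine, with the methyl and amino groups drawn trans across its double bond. In the acid, C2 is the carboxyl carbon: it bears a methyl group and a doubly bonded oxygen, and O1 is its hydroxyl oxygen. In the enamine, the double bond joins C4 and C7. C4 carries a methyl group and one hydrogen, and C7 carries the amino group and one hydrogen.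

Now take the changes. C2-O1 breaks, and the hydroxyl oxygen leaves the carboxyl carbon. C2-C7 forms, joining the acetyl unit to the amino-bearing carbon. O1-C4 forms, placing that same oxygen on the methyl-bearing carbon. C7-C4 drops to a single bond. Where do these atoms meet? At the saddle point, C2, O1, C4 and C7 form a ring of four atoms. And what is new in the product? You now have an open chain in which C2 is a ketone carbon, C7 is a stereocentre bearing the amino group, and C4 is a stereocentre bearing the hydroxyl group.

Counted from the separated molecules: electronic energies, gas phase, geometries from B3LYP-D3(BJ)/def2-SVP throughout. Between B3LYP/def2-SVP and B3LYP-D3(BJ)/def2-SVP this step's barrier moves by -6.4 kcal/mol: from 60.5 kcal/mol to 54.1 kcal/mol. Over 179 steps of the class, computed alike, that change has a median of -6.4 kcal/mol; its middle eight tenths run from -8.1 kcal/mol to -5.2 kcal/mol: this step lies inside that span. For a next step of this class computed alike: add the class's median to the barrier at B3LYP/def2-SVP and allow for 1.7 kcal/mol: in eight of ten or more of these steps the sum lay that near the barrier at B3LYP-D3(BJ)/def2-SVP. Taken as it is, this step's barrier at B3LYP/def2-SVP misses the one at B3LYP-D3(BJ)/def2-SVP by 6.4 kcal/mol; adding the median gives 54.1 kcal/mol and leaves 0.0 kcal/mol: within the allowance. This step belongs to the 179 steps counted.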